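The forecaster thought at once of a cycloaddition in a single step, in which a three-atom unit would add across an alkene and close a ring. The structures as drawn allow that reading. One reactant, `C[C:7]#[N+:5][CH2-:6]`, carries a formal negative charge on its methylene carbon C6 and a formal positive charge on N5, and C7 bears a methyl group. The other, `CS[CH:2]=[CH2:9]`, is an alkene with a methylthio group on C2 and an unsubstituted terminal carbon C9. In the product, `CS[C@@H:2]1[C:7](C)=[N:5][CH2:6][CH2:9]1`, a five-membered ring is drawn with the nitrogen in it. C7-C2 forms and C6-C9 forms, C2-C9 drops to a single bond, and C7-N5 drops from a triple to a double bond.

The forecaster reasoned that the ylide is a very reactive, electron-rich species that would do best with an electron-poor alkene. It reasoned that the methylthio group would push electron density into the alkene, so the barrier should be raised somewhat against that of an activated alkene. The forecaster judged that the reactivity of the ylide would nonetheless keep the barrier from growing large. On the two new bonds, the forecaster argued that C6 should be the most nucleophilic site of the ylide (probably a mistake, as in a simple nitrile ylide that site is usually the nitrile carbon, here C7) and that C9 should be the most accessible carbon of the alkene. It therefore expected C6-C9 to be the shorter contact at the saddle point, and it expected C7-C2 to be the longer one. The forecaster thought that the sulfur-bearing carbon would be harder to reach, which should hold C7-C2 back. Finally, the forecaster reasoned that two sigma bonds would replace two pi bonds with a large release of energy. From this and from the reactivity of the ylide it expected an early transition state.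

For what follows the two molecules need names: partner A is `[CH2-:6][N+:5]#[C:7]C`, which bears N5, C6 and C7, and partner B is `[CH2:9]=[CH:2]SC`, which bears C2 and C9. The geometry of the saddle point comes before any energy. The optimised structure has C7-C2 at 2.39 Å at the transition state. The forecast of 2.60 Å for C7-C2 came out 0.21 Å too long. The other contact in that structure is C6-C9 at 2.52 Å. On this second distance, the forecast of 2.25 Å for C6-C9 came out 0.27 Å too short. Set side by side, C6-C9 at the transition state, 2.52 Å, is longer than C7-C2, 2.39 Å. For reference, the finished ring shows C7-C2 at 1.52 Å at the product end of the path and C6-C9 at 1.55 Å.

How far the bonding has come is a separate question from the distances, and it needs a convention: the charges are IAO charges and the bond orders are of Wiberg's kind, in the IAO basis, at B3LYP-D3(BJ)/def2-SVP. By this count, the bond order of C7-C2 at the transition state, 0.23, and that of C6-C9, 0.25, are about the same. The alkene bond keeps a bond order of 1.67 for C2-C9 at the transition state. Expressed as progress, the two forming bonds have made 24% of their change in bond order on average. As to where the saddle point lies on the path, the blind forecast that the transition state would be early holds: this is an early transition state.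

The energies remain, and their convention is this: barriers are counted from the separated molecules; unless something else is named they are given in electronic energy, in the gas phase, at ωB97M-V/def2-TZVP//B3LYP-D3(BJ)/def2-SVP. A split of the energy at the geometry's own level is available: the 11.6 kcal/mol of electronic energy to distort partner A, the 4.9 kcal/mol of electronic energy to distort partner B and the electronic interaction energy of -12.0 kcal/mol between them add up to the barrier of 4.5 kcal/mol in electronic energy above the separated molecules at B3LYP-D3(BJ)/def2-SVP in the gas phase. The reaction as a whole has a reaction energy in electronic energy between the separate, relaxed molecules of the two sides at ωB97M-V/def2-TZVP//B3LYP-D3(BJ)/def2-SVP in the gas phase that comes to -77.5 kcal/mol. The climb to the saddle point comes out as a barrier of 7.7 kcal/mol in electronic energy above the separated molecules at ωB97M-V/def2-TZVP//B3LYP-D3(BJ)/def2-SVP in the gas phase. The blind forecast of 9.0 kcal/mol for the barrier in electronic energy above the separated molecules at ωB97M-V/def2-TZVP//B3LYP-D3(BJ)/def2-SVP in the gas phase came out 1.3 kcal/mol too high, which counts as a hit.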